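Which bonds have to be made and broken in `COC(=O)[C:2]([C:8](F)=[CH2:9])=[N+:4]=[N-:1]>>COC(=O)[C:2]1=[C:8](F)[CH2:9][N:1]=[N:4]1`, and how high is the barrier of this step?

The step drawn here, read from left to right, is a 1,5-electrocyclisation of a vinyldiazo compound to a 3H-pyrazole.

C9-N1 has to be made, and it is the one new connection between atoms; no link between two atoms has to be broken outright. In the reactant, C2 carries the methyl ester group, the diazo unit and C8. Within the diazo unit, N4 is the central nitrogen with the formal positive charge, and N1 is the terminal nitrogen with the formal negative charge. C8 bears a fluorine atom and is double-bonded to C9, a methylene end with two hydrogens. C9, C8, C2, N4 and N1 form a chain of five atoms, with C9 and N1 at its two ends. Along that chain, C9-C8 drops to a single bond, C8-C2 rises to a double bond and C2-N4 drops to a single bond. The product is a five-membered ring, closed by C9-N1, that carries no formal charges; C9 now bears N1 beside its two hydrogens.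

In this class one molecule passes through the saddle point; level, geometries and harmonic frequencies: B3LYP-D3(BJ)/def2-SVP, gas phase; both barriers count from the reactant at its lowest located minimum. Vibrations keep half a quantum each even at absolute zero: the zero-point energy; its change on the way to the saddle point goes into the barrier. A correction of -0.8 kcal/mol leads from this step's barrier of 33.5 kcal/mol in electronic energy to 32.7 kcal/mol with zero-point energy. Four in five of 74 counted steps of the class show a correction from -1.2 kcal/mol to -0.8 kcal/mol, median -1.0 kcal/mol; this step's correction lies at the upper end of that range. For a further step of the class: its electronic barrier less 1.0 kcal/mol, margin 0.2 kcal/mol: enough in at least four of five counted steps. Checked on this step itself: 32.5 kcal/mol from the rule, 32.7 kcal/mol from the calculation, a distance of 0.2 kcal/mol, inside the margin.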